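`C[C:8](C)(/[CH:9]=[CH:2]/c1ccco1)[O:6][C:1](C(F)(F)F)=[NH:7]`

A: C8 carries two methyl groups and O6, C2 carries the furan ring, and C1 carries the trifluoromethyl group, with N7 doubly bonded to it: `C[C:8](C)(/[CH:9]=[CH:2]/c1ccco1)[O:6][C:1](C(F)(F)F)=[NH:7]>>C[C:8](C)=[CH:9][C@@H:2](c1ccco1)[NH:7][C:1](C(F)(F)F)=[O:6]`.

B: Which bonds change?

A: N7-C2 forms and O6-C8 breaks. C1-O6 and C8-C9 rise to double bonds, while N7-C1 and C9-C2 drop to single bonds. N7 and C2 are the two ends of a chain of six atoms. The step drawn here, read from left to right, is a [3,3]-sigmatropic rearrangement of an allylic imidate to an amide (the Overman type).

B: Then what is open: how high is the barrier, how far does that figure move from one kind of energy to the next, and from which point is it counted?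

A: What follows is electronic energy at ωB97M-V/def2-TZVP on geometries from B3LYP-D3(BJ)/def2-SVP in the gas phase, with each barrier counted from the reactant at its lowest located minimum, wherever nothing else is named. For the bare electronic energy the calculation finds a barrier that comes to 27.4 kcal/mol in electronic energy above the reactant at its lowest located minimum at ωB97M-V/def2-TZVP//B3LYP-D3(BJ)/def2-SVP in the gas phase.

B: And with zero-point energy?

A: That kind of energy gives a barrier that comes to 25.9 kcal/mol in electronic energy with zero-point energy above the reactant at its lowest located minimum at ωB97M-V/def2-TZVP//B3LYP-D3(BJ)/def2-SVP in the gas phase.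

B: And enthalpy?

A: The enthalpy count yields a barrier that comes to 25.9 kcal/mol in enthalpy above the reactant at its lowest located minimum at ωB97M-V/def2-TZVP//B3LYP-D3(BJ)/def2-SVP in the gas phase.

B: Free energy?

A: The harmonic treatment yields a barrier that comes to 25.6 kcal/mol in free energy (harmonic, 1 atm) above the reactant at its lowest located minimum at ωB97M-V/def2-TZVP//B3LYP-D3(BJ)/def2-SVP in the gas phase. With the low modes after Grimme the calculation arrives at a barrier that comes to 25.8 kcal/mol in free energy (low modes after Grimme, 1 atm) above the reactant at its lowest located minimum at ωB97M-V/def2-TZVP//B3LYP-D3(BJ)/def2-SVP in the gas phase.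

B: What changes with the standard state?

A: The standard state names the reference pressure or concentration at which each species enters a free energy, and for dissolved species that reference is a fixed concentration. On that footing the harmonic treatment has a barrier that comes to 25.6 kcal/mol in free energy (harmonic, 1 M) above the reactant at its lowest located minimum at ωB97M-V/def2-TZVP//B3LYP-D3(BJ)/def2-SVP in the gas phase. The treatment after Grimme has a barrier that comes to 25.8 kcal/mol in free energy (low modes after Grimme, 1 M) above the reactant at its lowest located minimum at ωB97M-V/def2-TZVP//B3LYP-D3(BJ)/def2-SVP in the gas phase.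

B: Which other starting point is there?

A: The minimum at the reactant end of the path is a starting point of its own, and the count from there stands as a barrier that comes to 27.8 kcal/mol in electronic energy above the minimum at the reactant end of the path at ωB97M-V/def2-TZVP//B3LYP-D3(BJ)/def2-SVP in the gas phase.

B: Where does the step lead?

A: The step shows a reaction energy of -14.3 kcal/mol in electronic energy between the minima at the two ends of the path at B3LYP-D3(BJ)/def2-SVP in the gas phase. The calculation returns a reaction energy of -12.9 kcal/mol in electronic energy between the minima at the two ends of the path at ωB97M-V/def2-TZVP//B3LYP-D3(BJ)/def2-SVP in the gas phase.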